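Let me read the two partners as drawn. `O=[C:3]=[CH:1]Br` is a ketene. Its terminal carbon C1 carries one bromine and one hydrogen, and it is double-bonded to the central carbon C3. C3 carries the ketene oxygen. `CC(C)(C)[CH:2]=[O:6]` is an aldehyde. Its carbon C2 carries a tert-butyl group and one hydrogen, and O6 is its carbonyl oxygen. So the bromine sits on one reacting carbon and the tert-butyl group on another.

The whole step is `O=[C:3]=[CH:1]Br.CC(C)(C)[CH:2]=[O:6]>>CC(C)(C)[C@H:2]1[C@H:1](Br)[C:3](=O)[O:6]1`. The product `CC(C)(C)[C@@H:2]1[O:6][C:3](=O)[C@H:1]1Br` holds a four-membered lactone ring. I count the changes. C1-C2 forms. C3-O6 forms. C1-C3 drops to a single bond. C2-O6 drops to a single bond. I commit to watching the two new bonds.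

What would one expect from these structures alone? The forecaster reasoned that C3 was strongly electrophilic. The forecaster argued that the bromine on C1 would make C3 still more receptive. The forecaster judged O6 to be the best nucleophilic site. The first real event should be O6 reaching toward C3. That contact should leave C1 nucleophilic and C2 electrophilic, and only then should C1 close on C2. Past the saddle the carbon-oxygen bond should be completed first, and the carbon-carbon bond should close in a second stage. The forecaster concluded that the path would run in two stages. The forecaster thought the saddle would have the carbon-oxygen bond well along and the carbon-carbon bond still long. It judged that the transition state would be central overall. The forecaster expected this uncatalysed closure to be sluggish, and it guessed a barrier on that ground.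

Now I turn to the calculation. For every energy that comes, barriers are counted from the complex of the two partners; unless something else is named they are given in electronic energy, in the gas phase, at B3LYP-D3(BJ)/def2-SVP. For the bonds, by bond order is meant the Wiberg bond order in the IAO basis, by charge the IAO charge.

I pick a point on the climb and look at the two new contacts. At 26% of the stretch of the path in which the bonds change the electronic energy at B3LYP-D3(BJ)/def2-SVP in the gas phase is 18.3 kcal/mol above the complex of the two partners, with C1-C2 at 2.46 Å (bond order 0.16), C3-O6 at 1.83 Å (0.36).

Now the top of the climb. Where on the path does it lie? The transition state comes at 33% of the stretch of the path in which the bonds change. As for the position of that saddle, the blind forecast that the transition state would be central does not hold: judged by how far the bond changes have come, the transition state is early.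

How high is it? The climb comes out as a 19.3 kcal/mol barrier in electronic energy above the complex of the two partners at B3LYP-D3(BJ)/def2-SVP in the gas phase. Beside it I set a 22.0 kcal/mol barrier in electronic energy above the complex of the two partners at ωB97M-V/def2-TZVP//B3LYP-D3(BJ)/def2-SVP in the gas phase. Turning to the height, the blind forecast of 22.0 kcal/mol for the barrier in electronic energy above the complex of the two partners at B3LYP-D3(BJ)/def2-SVP in the gas phase came out 2.7 kcal/mol too high.

I move on toward the product end. I look at the same two contacts there. At 51% of the stretch of the path in which the bonds change the electronic energy at B3LYP-D3(BJ)/def2-SVP in the gas phase is 14.7 kcal/mol above the complex of the two partners, with C1-C2 at 2.14 Å (bond order 0.60), C3-O6 at 1.46 Å (0.82).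

How do the two changes sit along the path? C3-O6 reaches half of its change at 33% of the stretch of the path in which the bonds change. C1-C2 reaches half of its change at 44% of that stretch.

The sequence comes next. The blind forecast that C3-O6 would change before C1-C2 along the path has the numbers leaning in its favour: they put C3-O6 ahead, though not by enough on every measure for a firm call.

One matter remains, the shape of the path: the forecast that the path would run in two stages does not hold: along the path the bonds change in one stage.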